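Question: which bonds change in the step `C[CH:7]=[O:9].N[CH:3]=O>>C[CH:7]([OH:9])[C:3](N)=O`, and how does its barrier compare between two kinds of calculation on one set of geometries, within the class of such steps? Answer: C7-C3 and O9-H3 have to be made, C3-H3 has to be broken, and C7-O9 drops to a single bond. A class means here the same pattern of bonds that form, break or change their order, between the same elements; its members are steps of two public data sets, computed anew. The reactant `C[CH:7]=[O:9]` is acetaldehyde. Its carbonyl carbon C7 carries a methyl group and one hydrogen and is double-bonded to O9, which bears nothing else. The reactant `N[CH:3]=O` is formamide. Its carbon C3 carries an amino group, a doubly bonded oxygen without a label, and the hydrogen H3. Each reactant thus brings two of the reacting atoms: C7 and O9 come from the aldehyde, C3 and H3 from the amide. The methyl group, the aldehyde's own hydrogen, the amino group and the unlabelled oxygen stay on the same atoms on both sides of the arrow, and none of their bonds stands among the changes. At the saddle point the reacting atoms form a ring of four atoms, which runs from C7 to C3, from C3 to H3, from H3 to O9 and from O9 back to C7. The product `C[CH:7]([OH:9])[C:3](N)=O` is lactamide, and it holds every atom of the two reactants. New in it is the carbon-carbon bond that links the two fragments into a chain of three carbons, with C3 bearing C7 in the place of H3. Also new is the hydroxyl group on C7, where O9 now bears the former H3. Gas phase, electronic energies, barriers from the separated molecules; the geometries come from B3LYP-D3(BJ)/def2-SVP. This step's barrier reads 75.0 kcal/mol at M06-2X/def2-TZVP and 76.0 kcal/mol at ωB97M-V/def2-TZVP, a move by +1.0 kcal/mol. Its class, 89 steps computed alike, has a median of +0.6 kcal/mol for that change, with eight of ten from -0.9 kcal/mol to +1.2 kcal/mol: this step lies inside that span. A next step of this class computed alike: its barrier at M06-2X/def2-TZVP plus the class's median, give or take 1.5 kcal/mol, is what to expect at ωB97M-V/def2-TZVP: it held in eight of ten or more of these steps. For this step too the sum came within the allowance: 75.6 kcal/mol, 0.4 kcal/mol from its barrier at ωB97M-V/def2-TZVP; without the median added the miss is 1.0 kcal/mol; this step is one of the 89 steps counted.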